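Take a look at the two molecules before anything else. In `C/[N+:2]([O-:5])=[CH:1]/c1ccc(Cl)cc1` you find three atoms in a row: C1, N2 and O5. C1 carries the chlorophenyl ring and one hydrogen, N2 carries a methyl group and a formal positive charge, and O5 carries the formal negative charge. In `FC(F)[C:3]#[CH:4]` the triple bond joins C3 and C4. C3 bears the difluoromethyl group, and C4 bears only a hydrogen.

What can these two molecules do? C1 and O5 can each close onto one end of the triple bond, and you can line them up in two ways. Two new bonds form on each path. On the substituted carbon at carbon path, the new bonds are C1-C3 and O5-C4: `C/[N+:2]([O-:5])=[CH:1]/c1ccc(Cl)cc1.FC(F)[C:3]#[CH:4]>>C[N:2]1[O:5][CH:4]=[C:3](C(F)F)[C@@H:1]1c1ccc(Cl)cc1`. On the substituted carbon at oxygen path, the new bonds are C1-C4 and O5-C3: `C/[N+:2]([O-:5])=[CH:1]/c1ccc(Cl)cc1.FC(F)[C:3]#[CH:4]>>C[N:2]1[O:5][C:3](C(F)F)=[CH:4][C@@H:1]1c1ccc(Cl)cc1`. Both routes end in a five-membered ring that keeps N2 and O5 bonded to each other, and in both C1-N2 drops to a single bond and C3-C4 drops to a double bond. Compare the products and you see the difference: `C[N:2]1[O:5][CH:4]=[C:3](C(F)F)[C@@H:1]1c1ccc(Cl)cc1` has C3 bonded to C1, whereas `C[N:2]1[O:5][C:3](C(F)F)=[CH:4][C@@H:1]1c1ccc(Cl)cc1` has C3 bonded to O5.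

Which orientation would you pick from the drawing alone? The forecaster reasoned that two effects would compete. The forecaster reasoned that the withdrawing difluoromethyl group would make C4 the electrophilic end and that O5 would be drawn to it. The forecaster judged that this pull would be weak because a saturated group could not delocalize charge into the forming bonds. The forecaster pictured the difluoromethyl group pressing against the aryl ring if C1 bonded to C3. Joining C1 to C4 would put that group beside the small oxygen O5. The forecaster expected that the substituted carbon at oxygen path would have the lower barrier, and that the electronic pull would trim the difference.

For the energies, unless the sentence names something else, read every energy as electronic energy at ωB97M-V/def2-TZVP on geometries from B3LYP-D3(BJ)/def2-SVP in the gas phase and every barrier as measured from the separated molecules. The blind forecast that the substituted carbon at oxygen path would have the lower barrier does not hold: the barrier in electronic energy above the separated molecules at ωB97M-V/def2-TZVP//B3LYP-D3(BJ)/def2-SVP in the gas phase on the substituted carbon at carbon path, 10.3 kcal/mol, is lower than that on the substituted carbon at oxygen path, 11.7 kcal/mol.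

How wide is the gap between the two transition states? The barrier in electronic energy above the separated molecules at ωB97M-V/def2-TZVP//B3LYP-D3(BJ)/def2-SVP in the gas phase of the substituted carbon at oxygen path lies 1.4 kcal/mol above that of the substituted carbon at carbon path. The substituted carbon at carbon path is favoured over the substituted carbon at oxygen path, of the paths computed. On the size of that gap, the blind forecast of 1.5 kcal/mol for the gap by which the substituted carbon at oxygen path would lie below the other, both barriers taken in electronic energy above the separated molecules at ωB97M-V/def2-TZVP//B3LYP-D3(BJ)/def2-SVP in the gas phase, came out 2.9 kcal/mol too large.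

Now, what are the bonds doing at these two saddle points? Bond orders are Wiberg bond orders in the IAO basis, at B3LYP-D3(BJ)/def2-SVP. Start with the substituted carbon at carbon path. C1-C3 has covered 30% of the way to its product bond order at the transition state of the substituted carbon at carbon path, and O5-C4 has covered 34% of the way to its product bond order. O5-C4 and C1-C3 are about equally far along at the transition state of the substituted carbon at carbon path. Now take the substituted carbon at oxygen path. C1-C4 has covered 35% of the way to its product bond order at the transition state of the substituted carbon at oxygen path, and O5-C3 has covered 31% of the way to its product bond order.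

Where on the way to the products do these saddle points lie? The transition state is early in both paths. And what do you see when you set the two paths side by side? The two paths are about the same in the mean share of their change in bond order that the two forming bonds have made and the synchronicity, all at the transition state.

Turn now to the two ring products, with C3 beside C1 in one and beside O5 in the other. The reaction energy in electronic energy between the separate, relaxed molecules of the two sides at ωB97M-V/def2-TZVP//B3LYP-D3(BJ)/def2-SVP in the gas phase on the substituted carbon at carbon path, -52.0 kcal/mol, is lower than that on the substituted carbon at oxygen path, -49.5 kcal/mol.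

Look at the same two transition states once again: the barrier in electronic energy above the separated molecules at B3LYP-D3(BJ)/def2-SVP in the gas phase on the substituted carbon at carbon path, 5.8 kcal/mol, is lower than that on the substituted carbon at oxygen path, 7.8 kcal/mol.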